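The bonds to make and break, called by their atom labels, come straight off this drawing: `O=[N+]([O-])c1ccc([N:5]2[C:3](=O)[CH2:4][CH2:9]2)cc1>>O=[N+]([O-])c1ccc([N:5]=[C:3]=O)cc1.[CH2:4]=[CH2:9]`. The step drawn here, read from left to right, is a [2+2] cycloreversion of a beta-lactam to an alkene and an isocyanate. On the left I have one molecule, a beta-lactam with a four-membered ring made of one nitrogen and three carbons. Going round that ring, the atoms run N5, C3, C4, C9 and back to N5. C3 is the carbonyl carbon and carries a doubly bonded oxygen. C4 and C9 are methylene carbons with two hydrogens each. N5 carries a benzene ring, and that ring has a nitro group para to the nitrogen. On the right I have two separate molecules: the isocyanate `O=[C:3]=[N:5]c1ccc([N+](=O)[O-])cc1` and ethene `[CH2:4]=[CH2:9]`. To get there, two bonds of the ring have to go: C4-C3 breaks and C9-N5 breaks. No bond on the right joins two atoms that were unbonded on the left. C4-C9 rises to a double bond, and C4 and C9 become the two methylene ends of ethene. N5-C3 also rises to a double bond, which gives C3 double bonds to both N5 and its oxygen, in a straight-drawn isocyanate group on the benzene ring. Reaction energies are differences between the separate, relaxed molecules of the two sides; one set of geometries, optimised at B3LYP-D3(BJ)/def2-SVP, serves both levels; electronic energies in the gas phase are used throughout. For this step the calculation gives a reaction energy of 17.4 kcal/mol at B3LYP/def2-SVP and of 22.4 kcal/mol at B3LYP-D3(BJ)/def2-SVP: a shift of +5.0 kcal/mol. In this class, with 46 steps counted, the median shift is +5.2 kcal/mol and eight of ten fall between +4.4 kcal/mol and +6.2 kcal/mol; among those counted, this step lies inside that span. For a further step in this class, the estimate of the reaction energy at B3LYP-D3(BJ)/def2-SVP is the value at B3LYP/def2-SVP plus 5.2 kcal/mol; 1.0 kcal/mol is the margin, that span's farthest reach from its median; that margin is on the change of level alone. Worked on this step, 17.4 kcal/mol plus 5.2 kcal/mol makes 22.6 kcal/mol, where B3LYP-D3(BJ)/def2-SVP gives 22.4 kcal/mol, a gap of 0.2 kcal/mol, inside the margin.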